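The bonds to be made and broken carry their atom labels in the reaction as drawn: `Fc1cc(F)cc([CH2:6][OH:4])c1.C/[CH:3]=[N:2]/C>>Fc1cc(F)cc([CH:6]=[O:4])c1.C[CH2:3][NH:2]C`. As drawn, from left to right, this step is an uncatalysed transfer of two hydrogens from an alcohol to an imine. Two bonds form, H6-C3 and H4-N2, and two break, H6-C6 and O4-H4. The alcohol `[OH:4][CH2:6]c1cc(F)cc(F)c1` is a difluorobenzyl alcohol: a six-membered benzene ring with two fluorine atoms, each meta to the ring carbon that bears C6. C6 is a methylene carbon; it carries the ring, O4, H6 and one further hydrogen, and O4 carries H4. Of the two hydrogens on C6, only H6 is transferred. The imine `C/[CH:3]=[N:2]/C` has its double bond between C3 and N2. C3 bears a methyl group and one hydrogen, N2 bears a methyl group, and as drawn these two methyl groups stand on opposite sides of the double bond. H6 passes from carbon to carbon, from C6 to C3, while H4 passes from oxygen to nitrogen, from O4 to N2. Neither the fluorine atoms nor the ring atoms change their bonds, and the two methyl groups stay where they are. C6-O4 rises to a double bond, and C3-N2 drops to a single bond. The new aldehyde `[O:4]=[CH:6]c1cc(F)cc(F)c1` has a carbonyl group at C6, which keeps the ring and its one remaining hydrogen. The new secondary amine `C[CH2:3][NH:2]C` has an ethyl group in which C3 now bears the former H6, and N2 now bears the former H4.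

Gas phase, electronic energies, barriers from the separated molecules; the geometries come from B3LYP-D3(BJ)/def2-SVP. The barrier of this step: 26.5 kcal/mol at M06-2X/def2-TZVP; 26.3 kcal/mol at ωB97M-V/def2-TZVP; the move, -0.2 kcal/mol. In its class, 31 steps computed alike, the same change comes to -0.2 kcal/mol in the median and to between -0.7 kcal/mol and +0.4 kcal/mol in eight of ten: this step lies inside that span. Between M06-2X/def2-TZVP and ωB97M-V/def2-TZVP the class's median move is small, -0.2 kcal/mol: on a next step of this class computed alike it is the allowance that counts: 0.6 kcal/mol around the barrier at M06-2X/def2-TZVP with the median added, as in eight of ten or more of these steps. On this step itself 26.5 kcal/mol with the median added gives 26.3 kcal/mol, 0.0 kcal/mol from the 26.3 kcal/mol at ωB97M-V/def2-TZVP: within that allowance.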